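Start with what hangs on the reacting atoms. In the ketene `CC[CH:8]=[C:3]=O`, C8 carries an ethyl group and one hydrogen, and it is double-bonded to C3, which also holds a double-bonded oxygen. In the aldehyde `FC(F)(F)c1cccc([CH:6]=[O:2])c1`, C6 carries one hydrogen and an aryl ring, and it is double-bonded to O2. That ring has a trifluoromethyl group in the meta position. The reaction as drawn is `CC[CH:8]=[C:3]=O.FC(F)(F)c1cccc([CH:6]=[O:2])c1>>CC[C@H:8]1[C:3](=O)[O:2][C@H:6]1c1cccc(C(F)(F)F)c1`.

The step drawn here, read from left to right, is a [2+2] cycloaddition of a ketene with a carbonyl compound to a beta-lactone.

Two bonds form, C8-C6 and C3-O2. In the drawing C8-C3 drops to a single bond, and C6-O2 drops to a single bond as well. The product `CC[C@H]1C(=O)O[C@H]1c1cccc(C(F)(F)F)c1` has a four-membered ring that holds one oxygen.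

What would one expect from these drawings alone? The forecaster reasoned that the central ketene carbon C3 should be strongly electrophilic, so that O2 would attack it first. The forecaster reasoned that the trifluoromethyl-bearing ring would make C6 a better acceptor for C8. It expected C3-O2 to change before C8-C6. The forecaster argued that the reaction should run as one stage with a single transition state. The forecaster concluded that this transition state would sit midway along the bond changes. The forecaster thought the ethyl group on C8 would raise the barrier a little. The forecaster reasoned that the barrier would have to be climbed with no Lewis acid to help the aldehyde, and it judged the trifluoromethyl group roughly neutral on that barrier.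

Now the calculation. By bond order is meant the Wiberg bond order in the IAO basis, by charge the IAO charge. Unless something else is named, an energy here is an electronic energy at B3LYP-D3(BJ)/def2-SVP in the gas phase, and a barrier is counted from the complex of the two partners.

On the way up, watch C8-C6 and C3-O2: 25% into the stretch of the path in which the bonds change, the electronic energy at B3LYP-D3(BJ)/def2-SVP in the gas phase stands at 24.8 kcal/mol above the complex of the two partners; C8-C6 is 2.43 Å long (bond order 0.20), C3-O2 is 1.83 Å long (0.37).

How high is the climb? The calculation finds a barrier in electronic energy above the complex of the two partners at B3LYP-D3(BJ)/def2-SVP in the gas phase that comes to 25.4 kcal/mol. Beside it stands a barrier in electronic energy above the complex of the two partners at ωB97M-V/def2-TZVP//B3LYP-D3(BJ)/def2-SVP in the gas phase that comes to 28.1 kcal/mol. The blind forecast of 26.0 kcal/mol for the barrier in electronic energy above the complex of the two partners at B3LYP-D3(BJ)/def2-SVP in the gas phase lies 0.6 kcal/mol over the calculated value and counts as a hit.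

Where does the transition state lie? The transition state comes at 30% of the stretch of the path in which the bonds change. As to its place, the blind forecast that the transition state would be central does not hold: judged by how far the bond changes have come, the transition state is early.

Do the two new bonds change together or one after the other? The forecast that C3-O2 would change before C8-C6 along the path has the numbers leaning its way: they put C3-O2 ahead, though not by enough on every measure for a firm call.

Back to C8-C6 and C3-O2 past the saddle point: 50% into the stretch of the path in which the bonds change, the electronic energy at B3LYP-D3(BJ)/def2-SVP in the gas phase stands at 19.6 kcal/mol above the complex of the two partners; C8-C6 is 2.18 Å long (bond order 0.55), C3-O2 is 1.46 Å long (0.82). At 50% of that stretch the path is not yet at its end: the energy there lies 43.5 kcal/mol above the minimum at the product end of the path. The calculation gives a reaction energy of -23.9 kcal/mol in electronic energy between the minima at the two ends of the path at B3LYP-D3(BJ)/def2-SVP in the gas phase.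

How many stages does the path have? The blind forecast that the path would run in one stage holds: the path has a single stage.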